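Two molecules meet in this step, and one of them comes in two versions. The first version is `C=CC[N+:7](=[CH2:8])[O-:2]`, with an allyl group on N7; the second is `CC[N+:7](=[CH2:8])[O-:2]`, with an ethyl group on N7. In both, N7 also holds O2 and the methylene end C8. Their partner is `O=[N+]([O-])/[CH:4]=[CH:6]/C(F)(F)F`, where C4 carries a nitro group and C6 carries a trifluoromethyl group.

What must happen to them? The reaction of the allyl member is drawn as `C=CC[N+:7](=[CH2:8])[O-:2].O=[N+]([O-])/[CH:4]=[CH:6]/C(F)(F)F>>C=CC[N:7]1[CH2:8][C@H:4]([N+](=O)[O-])[C@@H:6](C(F)(F)F)[O:2]1`. C8-C4 forms and O2-C6 forms. C8-N7 drops to a single bond, and C4-C6 drops to a single bond. The product carries a five-membered ring of N7, C8, C4, C6 and O2.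

Where does the change sit? The one difference is the group on N7, ethyl in one member and allyl in the other. N7 gains no bond in this step, but it stands next to both C8 and O2, and each of these gains one.

What should a swap on N7 do to the barrier? The forecaster reasoned that the vinyl unit would make allyl slightly less donating than ethyl. It judged that this effect would be tiny. It expected both groups to present a methylene at N7 and to turn away from the alkene alike. The forecaster concluded that the two barriers would be about the same, with a gap too small to call a real difference.

Unless the sentence names something else, read every energy as electronic energy at ωB97M-V/def2-TZVP on geometries from B3LYP-D3(BJ)/def2-SVP in the gas phase and every barrier as measured from the separated molecules. Each member's transition state is the exo one; the endo paths are not compared here. Now the two barriers. The blind forecast that the two barriers would come out about the same does not hold: the barrier in electronic energy above the separated molecules at ωB97M-V/def2-TZVP//B3LYP-D3(BJ)/def2-SVP in the gas phase for the allyl member, 1.2 kcal/mol, is lower than that for the ethyl member, 2.6 kcal/mol. The blind forecast of 0.3 kcal/mol for the gap between the two barriers in electronic energy above the separated molecules at ωB97M-V/def2-TZVP//B3LYP-D3(BJ)/def2-SVP in the gas phase came out 1.1 kcal/mol too small. In the calculation, the barrier in electronic energy above the separated molecules at ωB97M-V/def2-TZVP//B3LYP-D3(BJ)/def2-SVP in the gas phase of the allyl member lies 1.4 kcal/mol below that of the ethyl member.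

What then happens at each transition state? The atoms beside N7 are C8 and O2. The bonds to ask about are the ones that start from those atoms: C8-C4, then O2-C6. The charges are IAO charges and the bond orders are of Wiberg's kind, in the IAO basis, at B3LYP-D3(BJ)/def2-SVP. The two members are about the same in the share of its change in bond order that C8-C4 has made, the share of its change in bond order that O2-C6 has made, the charge on C8, the charge on O2, the charge on C4 and the charge on C6, all at the transition state. Where on the path do the two saddle points sit? The transition state is early in both members.

Where does the step end? The products as drawn are `C=CC[N:7]1[CH2:8][C@H:4]([N+](=O)[O-])[C@@H:6](C(F)(F)F)[O:2]1` for the allyl member and `CC[N:7]1[CH2:8][C@@H:4]([N+](=O)[O-])[C@H:6](C(F)(F)F)[O:2]1` for the ethyl member, each with its group still on N7. The reaction energy in electronic energy between the separate, relaxed molecules of the two sides at ωB97M-V/def2-TZVP//B3LYP-D3(BJ)/def2-SVP in the gas phase for the ethyl member, -38.0 kcal/mol, is higher than that for the allyl member, -39.1 kcal/mol.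

A second pair of barriers remains. The barrier in electronic energy above the separated molecules at B3LYP-D3(BJ)/def2-SVP in the gas phase for the ethyl member, -3.1 kcal/mol, is higher than that for the allyl member, -4.7 kcal/mol.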